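The question: what barrier and what reaction energy does each level of theory give for the step `C1CC1[N+:1](=[CH2:6])[O-:5].C[C:3]#[C:4]c1ccccc1Cl>>C[C:3]1=[C:4](c2ccccc2Cl)[CH2:6][N:1](C2CC2)[O:5]1`, on structures optimised at a single level?

Two bonds have to be made, C6-C4 and O5-C3, and no drawn bond is broken outright. C6-N1 drops to a single bond, and C4-C3 goes from a triple to a double bond. The molecule `[CH2:6]=[N+:1]([O-:5])C1CC1` carries a cyclopropyl group on N1, with the positive formal charge on N1 and the negative one on O5. Its partner `C[C:3]#[C:4]c1ccccc1Cl` has a methyl group on C3 and a chlorinated phenyl ring on C4. The new bonds join O5 and C6 of the one molecule to C3 and C4 of the other, so the product `C[C:3]1=[C:4](c2ccccc2Cl)[CH2:6][N:1](C2CC2)[O:5]1` holds a five-membered ring of O5, C3, C4, C6 and N1, and N1 keeps the cyclopropyl group.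

The step drawn here, read from left to right, is a 1,3-dipolar cycloaddition of a nitrone to an alkyne.

The saddle point and the minima on both sides were optimised at B3LYP-D3(BJ)/def2-SVP in the gas phase, and every other level here is a single point on those structures. How far does the barrier differ from level to level, and how high is it at each? As for the convention, unless something else is named, an energy here is an electronic energy at B3LYP-D3(BJ)/def2-SVP in the gas phase and a barrier is counted from the separated molecules.

Start with the dispersion term. At B3LYP-D3(BJ)/def2-SVP, in electronic energy, the D3(BJ) dispersion term lowers the barrier, counted from the separated molecules, by 10.1 kcal/mol. Two other basis sets come next, with the same functional and dispersion term. For the one, going from B3LYP-D3(BJ)/def2-SVP to B3LYP-D3(BJ)/6-31G(d)//B3LYP-D3(BJ)/def2-SVP, in electronic energy in the gas phase, moves the barrier, counted from the separated molecules, by 0.1 kcal/mol: the two values count as about the same. For the other, going from B3LYP-D3(BJ)/def2-SVP to B3LYP-D3(BJ)/def2-TZVP//B3LYP-D3(BJ)/def2-SVP, in electronic energy in the gas phase, raises the barrier, counted from the separated molecules, by 5.0 kcal/mol. Then come two other functionals, each with its own basis set. For one, going from B3LYP-D3(BJ)/def2-SVP to M06-2X/def2-TZVP//B3LYP-D3(BJ)/def2-SVP, in electronic energy in the gas phase, raises the barrier, counted from the separated molecules, by 6.4 kcal/mol. For the other, going from B3LYP-D3(BJ)/def2-SVP to ωB97X-D/6-311+G(d,p)//B3LYP-D3(BJ)/def2-SVP, in electronic energy in the gas phase, raises the barrier, counted from the separated molecules, by 5.6 kcal/mol.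

As for the heights themselves, keeping the structures of the saddle point and of the minima on both sides as B3LYP-D3(BJ)/def2-SVP gave them, the barrier in electronic energy above the separated molecules in the gas phase is 7.1 kcal/mol at B3LYP-D3(BJ)/def2-SVP, 17.2 kcal/mol at B3LYP/def2-SVP, 7.2 kcal/mol at B3LYP-D3(BJ)/6-31G(d), 12.1 kcal/mol at B3LYP-D3(BJ)/def2-TZVP, 13.5 kcal/mol at M06-2X/def2-TZVP and 12.7 kcal/mol at ωB97X-D/6-311+G(d,p).

Now the energy of the whole step, in the same order of levels. The calculation arrives at a reaction energy that comes to -49.8 kcal/mol in electronic energy between the separate, relaxed molecules of the two sides at B3LYP-D3(BJ)/def2-SVP in the gas phase. Beside it stands a reaction energy that comes to -41.1 kcal/mol in electronic energy between the separate, relaxed molecules of the two sides at B3LYP/def2-SVP//B3LYP-D3(BJ)/def2-SVP in the gas phase. The two other basis sets give a reaction energy that comes to -51.1 kcal/mol in electronic energy between the separate, relaxed molecules of the two sides at B3LYP-D3(BJ)/6-31G(d)//B3LYP-D3(BJ)/def2-SVP in the gas phase and a reaction energy that comes to -42.7 kcal/mol in electronic energy between the separate, relaxed molecules of the two sides at B3LYP-D3(BJ)/def2-TZVP//B3LYP-D3(BJ)/def2-SVP in the gas phase. The remaining two levels give a reaction energy that comes to -47.8 kcal/mol in electronic energy between the separate, relaxed molecules of the two sides at M06-2X/def2-TZVP//B3LYP-D3(BJ)/def2-SVP in the gas phase and a reaction energy that comes to -50.4 kcal/mol in electronic energy between the separate, relaxed molecules of the two sides at ωB97X-D/6-311+G(d,p)//B3LYP-D3(BJ)/def2-SVP in the gas phase.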